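On seeing `COC(=O)[C:2](/[CH:5]=[N:3]/c1cccnc1)=[N+:7]=[N-:8]>>COC(=O)[c:2]1[cH:5][n:3](-c2cccnc2)[n:8][n:7]1`, the forecaster thought of the imine nitrogen N3 reaching over to the end nitrogen N8 of the diazo group. The step drawn here, read from left to right, is a ring closure of an alpha-diazoimine to a 1,2,3-triazole.

Start with what the drawing gives. The reactant is an open chain with a pyridine ring at one end. C2 carries the ester group and the diazo group, with N7 joined to C2 and N8 at the outer end. C5 ties C2 to the imine nitrogen N3, and N3 carries the pyridine ring. The drawing puts a formal plus charge on N7 and a formal minus charge on N8, and the product has neither. The new ring has five atoms, three of them nitrogen. N3-N8 is the one bond drawn as forming, and the ester group and the pyridine ring stay outside the new ring.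

The forecaster reasoned that the lone pair on N3 would swing onto N8 while the carbon-nitrogen double bond and the diazo group reorganised into the ring. It argued that the ester group would pull electron density from the diazo carbon. That pull should stabilise the reactant, and it should also leave N8 ready to accept the lone pair. The forecaster reasoned that the pyridine ring would make N3 less nucleophilic, and it thought this should raise the barrier a little. It assumed that the N3 lone pair would already face N8 once the chain had bent round. No inversion at nitrogen would be needed. The forecaster judged the driving force to be large, since a high-energy diazo compound would give a five-membered ring with three nitrogens. That strong driving force should pull the transition state toward the reactant side. The forecaster concluded that the transition state would lie early on the path. It guessed a figure for the barrier from the same reasoning. The forecaster expected N3-N8 to be still long at the transition state, and it expected a clear gap to the finished ring bond.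

Now to the computed structures. The saddle point between chain and ring has a single imaginary frequency of 142i cm-1. Across the gap that must close, the optimised structure has N3-N8 measuring 2.23 Å at the transition state. The forecast of 2.10 Å for N3-N8 is 0.13 Å shorter than the calculated value and counts as a hit. The closed ring has N3-N8 measuring 1.37 Å at the product end of the path.

The next question is how far the bonding has moved at that saddle point. Charges are IAO charges and bond orders are Wiberg bond orders in the IAO basis, at B3LYP-D3(BJ)/def2-SVP. The calculation has an N3-N8 bond order of 0.32 at the transition state. N3-N8 has covered 24% of the way to its product bond order. The other bonds of the ring-to-be stand at a C5-C2 bond order of 1.18, an N3-C5 bond order of 1.67 and an N7-N8 bond order of 2.25. The imine nitrogen has a charge of -0.29 e on N3 at the reactant end of the path, and then a charge of -0.24 e on N3 at the transition state. The diazo end has a charge of -0.02 e on N8 at the reactant end of the path, and then a charge of -0.01 e on N8 at the transition state. On the position of the saddle point along the path, the blind forecast that the transition state would be early holds: this is an early transition state.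

Energy comes last. Energies are given in electronic energy at ωB97M-V/def2-TZVP//B3LYP-D3(BJ)/def2-SVP in the gas phase, unless something else is named, and a barrier is counted from the minimum at the reactant end of the path. The step from open chain to ring comes with a reaction energy of -17.4 kcal/mol in electronic energy between the minima at the two ends of the path at ωB97M-V/def2-TZVP//B3LYP-D3(BJ)/def2-SVP in the gas phase. The surrounding medium is the next thing a chemist planning this step would ask about. Going from the gas phase to the SMD (solvation model based on density) continuum model of acetonitrile at B3LYP-D3(BJ)/def2-SVP, in electronic energy, moves the barrier, counted from the reactant at its lowest located minimum, by 0.3 kcal/mol, which counts as about the same. Going from the gas phase to the SMD (solvation model based on density) continuum model of toluene at B3LYP-D3(BJ)/def2-SVP, in electronic energy, moves the barrier, counted from the reactant at its lowest located minimum, by 0.5 kcal/mol, which counts as about the same. That leaves the height of the climb itself, taken across several methods. With the saddle point and the minima on both sides kept as optimised at B3LYP-D3(BJ)/def2-SVP, the barrier in electronic energy above the minimum at the reactant end of the path in the gas phase comes to 7.4 kcal/mol at B3LYP-D3(BJ)/def2-SVP, 10.8 kcal/mol at M06-2X/6-31G(d), 10.0 kcal/mol at ωB97X-D/6-311+G(d,p), 9.3 kcal/mol at ωB97X-D/def2-SVP and 10.1 kcal/mol at ωB97M-V/def2-TZVP. The blind forecast of 16.0 kcal/mol for the barrier in electronic energy above the minimum at the reactant end of the path at ωB97M-V/def2-TZVP//B3LYP-D3(BJ)/def2-SVP in the gas phase lies 5.9 kcal/mol over the calculated value.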